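`CNC(N)[CH:4]=[O:9].[H][H]`

On the carbon next to the reacting carbon C4 sit an amino group and a methylamino group, and on C4 itself sits an oxygen, O9, held by a double bond, in the reaction as drawn: `CNC(N)[CH:4]=[O:9].[H][H]>>CNC(N)[CH2:4][OH:9]`. The bonds that change in this step: a carbon-hydrogen bond forms, a hydrogen-oxygen bond forms, a hydrogen-hydrogen bond breaks and a carbon-oxygen double bond becomes a single bond; the members of its class, steps that start from two molecules, drawn from a public data set and recomputed here, share this pattern. In the steps of one class the same bonds change and the same ones share an atom; the members have at most 9 non-hydrogen atoms. The organic partner, `CNC(N)[CH:4]=[O:9]`, is an aldehyde. Its carbonyl carbon C4 bears one hydrogen and is joined to one further carbon, which holds the two nitrogen groups and one hydrogen of its own. The amino nitrogen carries two hydrogens; the methylamino nitrogen carries one hydrogen and a methyl group. O9 is a terminal oxygen, bonded to C4 alone. The other partner, `[H][H]`, is molecular hydrogen: Ha and Hb, joined by a single bond and bearing nothing besides. Ha-Hb breaks, and each of its atoms ends on a different atom of the carbonyl group. C4-Hb forms at the carbon and O9-Ha forms at the oxygen, while C4-O9 drops to a single bond. At the saddle point the reacting atoms C4, O9, Ha and Hb form a ring of four atoms. In the product, `CNC(N)[CH2:4][OH:9]`, a primary alcohol, C4 bears two hydrogens and O9 bears Ha as a hydroxyl group. Barriers from the separated molecules, in electronic energy, in the gas phase, on geometries optimised at B3LYP-D3(BJ)/def2-SVP. 68.2 kcal/mol at B3LYP-D3(BJ)/def2-SVP, 70.0 kcal/mol at ωB97M-V/def2-TZVP: this step's barrier moves by +1.8 kcal/mol between the two. That move has a median of +2.1 kcal/mol in its class (44 steps computed alike) and runs from +0.9 kcal/mol to +3.1 kcal/mol in eight of ten: this step lies inside that span. In eight of ten or more of these steps the class's median, added to the barrier at B3LYP-D3(BJ)/def2-SVP, gave the barrier at ωB97M-V/def2-TZVP to within 1.2 kcal/mol: on a next step of the class computed alike allow for that much. With nothing added this step's barriers at B3LYP-D3(BJ)/def2-SVP and at ωB97M-V/def2-TZVP lie 1.8 kcal/mol apart; with the median added the sum reads 70.3 kcal/mol and misses by 0.3 kcal/mol: within the allowance. This step is itself among the 44 steps counted.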